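`C[Si](C)(C)[N:3]=[N+:1]=[N-:5].COC[CH:9]=[CH2:2]`

I start at C9. One position varies, and four groups are tried there: methoxymethyl, nitro, cyano, methyl. Everything else stays as it is.

What do all four share? The azide `C[Si](C)(C)[N:3]=[N+:1]=[N-:5]` meets a terminal alkene. For the methoxymethyl member the whole change reads `C[Si](C)(C)[N:3]=[N+:1]=[N-:5].COC[CH:9]=[CH2:2]>>COC[C@H:9]1[N:5]=[N:1][N:3]([Si](C)(C)C)[CH2:2]1`. I go through the bonds. N3-C2 forms. N5-C9 forms. The reacting atoms N3, N1, N5, C9 and C2 make a ring of five atoms at the transition state. N3 bears the silyl group. C2 is the methylene end of the alkene. I commit to that: silylated nitrogen to the unsubstituted carbon, terminal nitrogen to the substituted carbon, in every member.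

Now what differs. The alkenes are `[CH2:2]=[CH:9]COC`, `[CH2:2]=[CH:9][N+](=O)[O-]`, `[CH2:2]=[CH:9]C#N` and `[CH2:2]=[CH:9]C`. The group sits directly on C9, one of the two carbons that take up a new bond. I sort the members as drawn. In the methoxymethyl and methyl members, C9 is joined to a saturated carbon. In the nitro member C9 is joined to a nitrogen with a double bond to oxygen, and in the cyano member to a carbon with a triple bond to nitrogen. Two groups of two, then.

How high is the climb for each? A convention before any energy: energies are given in electronic energy at ωB97M-V/def2-TZVP//B3LYP-D3(BJ)/def2-SVP in the gas phase, unless something else is named, and a barrier is counted from the separated molecules. The computed saddle points come out in rising order of the barrier in electronic energy above the separated molecules at ωB97M-V/def2-TZVP//B3LYP-D3(BJ)/def2-SVP in the gas phase: the nitro member, 16.3 kcal/mol; the cyano member, 19.8 kcal/mol; the methoxymethyl member, 22.3 kcal/mol; the methyl member, 23.5 kcal/mol. Across the four I read a range of 7.2 kcal/mol between the lowest and the highest value of the barrier in electronic energy above the separated molecules at ωB97M-V/def2-TZVP//B3LYP-D3(BJ)/def2-SVP in the gas phase in the series.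

Which quantity changes along with that? I take one at a time. I begin with the two sides of the reaction, in rising order of the reaction energy in electronic energy between the separate, relaxed molecules of the two sides at ωB97M-V/def2-TZVP//B3LYP-D3(BJ)/def2-SVP in the gas phase: the methoxymethyl member, -25.3 kcal/mol; the nitro member, -24.1 kcal/mol, and the methyl member, -23.9 kcal/mol, about the same; the cyano member, -19.7 kcal/mol.

Does the reaction energy go along with the barrier here?

Among the four members, in three of the five pairs that differ in both, the lower barrier in electronic energy above the separated molecules at ωB97M-V/def2-TZVP//B3LYP-D3(BJ)/def2-SVP in the gas phase goes with the higher reaction energy between the separate, relaxed molecules of the two sides, in the other two with the lower: the two do not go one way together; in one further pair the barrier differs though the reaction energy does not.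

Next I ask how evenly the two new bonds change. A note on terms: the bond orders are of Wiberg's kind, in the IAO basis, at B3LYP-D3(BJ)/def2-SVP. The optimised structures give, in rising order of the synchronicity at the transition state: the nitro member, 0.82, and the cyano member, 0.86, about the same; the methyl member, 0.98, and the methoxymethyl member, 1.00, about the same. For the bond at the methylene end alone I find, in rising order of the share of its change in bond order that N3-C2 has made at the transition state: the methoxymethyl member, 38%, and the methyl member, 38%, about the same; the cyano member, 47%, and the nitro member, 47%, about the same.

Now the geometry of the ring itself. I look at the bond to the silylated nitrogen, in rising order of the length of N3-C2 at the transition state: the nitro member, 1.97 Å, and the cyano member, 1.98 Å, about the same; the methoxymethyl member, 2.10 Å, and the methyl member, 2.11 Å, about the same. Then I look at the bond to the carbon with the varied group, in rising order of the length of N5-C9 at the transition state: the methoxymethyl member, 2.12 Å, and the methyl member, 2.12 Å, about the same; the nitro member, 2.21 Å, and the cyano member, 2.22 Å, about the same.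

Does the N3-C2 distance at the transition state go along with the barrier?

Among the four members, in every pair that differs in both, the lower barrier in electronic energy above the separated molecules at ωB97M-V/def2-TZVP//B3LYP-D3(BJ)/def2-SVP in the gas phase goes with the shorter N3-C2 distance at the transition state; in two further pairs the barrier differs though that distance does not.

And the N5-C9 distance?

Among the four members, in every pair that differs in both, the lower barrier in electronic energy above the separated molecules at ωB97M-V/def2-TZVP//B3LYP-D3(BJ)/def2-SVP in the gas phase goes with the longer N5-C9 distance at the transition state; in two further pairs the barrier differs though that distance does not.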